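The step is drawn as `c1ccc([N-:2][N+:9]#[CH:5])cc1.CC(C)[C:4]#[CH:6]>>CC(C)[c:4]1[n:2](-c2ccccc2)[n:9][cH:5][cH:6]1`. A phenyl group sits on N2, which carries the negative charge. N9 next to it carries the positive charge, and C5 at the end of the chain bears a hydrogen. In the partner, an isopropyl group sits on C4 and a hydrogen on C6.

What kind of step is this? The step drawn here, read from left to right, is a 1,3-dipolar cycloaddition of a nitrile imine to an alkyne.

Which bonds are new? Two bonds form, N2-C4 and C5-C6, and the five atoms C4, N2, N9, C5 and C6 make up the new ring. In the product the isopropyl group on C4 stands next to the phenyl group on N2.

What should the energies look like? The forecaster reasoned that a dipole of this kind is reactive and cheap to distort. It thought that the phenyl group on N2 would steady the dipole only slightly. The contact between the isopropyl group and that phenyl group should add a small cost. The forecaster concluded that addition to the alkyne should come easily. The forecaster expected an exothermic step. It reasoned that a pi bond of the alkyne and the delocalized bonding of the dipole would give way to two strong sigma bonds and an aromatic ring.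

How high is the saddle point? Unless the sentence names something else, read every energy as electronic energy at ωB97M-V/def2-TZVP on geometries from B3LYP-D3(BJ)/def2-SVP in the gas phase and every barrier as measured from the separated molecules. On that count the calculation finds a barrier of 7.4 kcal/mol above the separated molecules, in electronic energy at ωB97M-V/def2-TZVP//B3LYP-D3(BJ)/def2-SVP in the gas phase. The blind forecast of 13.0 kcal/mol for the barrier in electronic energy above the separated molecules at ωB97M-V/def2-TZVP//B3LYP-D3(BJ)/def2-SVP in the gas phase lies 5.6 kcal/mol over the calculated value.

What do the vibrations do to that figure? Zero-point energy comes in with a barrier of 8.1 kcal/mol above the separated molecules, in electronic energy with zero-point energy at ωB97M-V/def2-TZVP//B3LYP-D3(BJ)/def2-SVP in the gas phase. Enthalpy brings a barrier of 7.9 kcal/mol above the separated molecules, in enthalpy at ωB97M-V/def2-TZVP//B3LYP-D3(BJ)/def2-SVP in the gas phase. The next kind of energy gives a barrier of 20.2 kcal/mol above the separated molecules, in free energy (harmonic, 1 atm) at ωB97M-V/def2-TZVP//B3LYP-D3(BJ)/def2-SVP in the gas phase. The treatment of low modes after Grimme places each vibration's entropy between that of a harmonic oscillator and that of a free rotor, closer to the rotor the softer the vibration, while zero-point energy and enthalpy stay harmonic. With that treatment the step has a barrier of 21.3 kcal/mol above the separated molecules, in free energy (low modes after Grimme, 1 atm) at ωB97M-V/def2-TZVP//B3LYP-D3(BJ)/def2-SVP in the gas phase. A change of standard state gives a barrier of 18.3 kcal/mol above the separated molecules, in free energy (harmonic, 1 M) at ωB97M-V/def2-TZVP//B3LYP-D3(BJ)/def2-SVP in the gas phase. Applied with the low-mode treatment, that change gives a barrier of 19.4 kcal/mol above the separated molecules, in free energy (low modes after Grimme, 1 M) at ωB97M-V/def2-TZVP//B3LYP-D3(BJ)/def2-SVP in the gas phase.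

From where is the climb counted? Two zeros are in use: the separated molecules and the complex that they form. The figures so far start from the first. From the second the calculation gives a barrier of 12.9 kcal/mol above the complex of the two partners, in electronic energy at ωB97M-V/def2-TZVP//B3LYP-D3(BJ)/def2-SVP in the gas phase. The matching figure for the free energy is a barrier of 14.6 kcal/mol above the complex of the two partners, in free energy (harmonic, 1 atm) at ωB97M-V/def2-TZVP//B3LYP-D3(BJ)/def2-SVP in the gas phase.

How far apart do the two zeros lie? Counted from the complex of the two partners the barrier in electronic energy at B3LYP-D3(BJ)/def2-SVP in the gas phase is 6.6 kcal/mol higher than counted from the separated molecules. Keep basis-set superposition in mind: with a double-zeta basis, partners that sit close use each other's basis functions, so the complex and the saddle point both come out a few kcal/mol too low relative to the separated molecules.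

Where does the step lead? The path has a reaction energy that comes to -103.1 kcal/mol between the minima at the two ends of the path, in electronic energy at ωB97M-V/def2-TZVP//B3LYP-D3(BJ)/def2-SVP in the gas phase. It also has a reaction energy that comes to -99.4 kcal/mol between the minima at the two ends of the path, in electronic energy at B3LYP-D3(BJ)/def2-SVP in the gas phase. The two sides show a reaction energy that comes to -108.6 kcal/mol between the separate, relaxed molecules of the two sides, in electronic energy at ωB97M-V/def2-TZVP//B3LYP-D3(BJ)/def2-SVP in the gas phase. The blind forecast of -80.0 kcal/mol for the reaction energy in electronic energy between the separate, relaxed molecules of the two sides at ωB97M-V/def2-TZVP//B3LYP-D3(BJ)/def2-SVP in the gas phase lies 28.6 kcal/mol over the calculated value.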